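Take the frontier orbital energies of the two molecules at the start, and give the molecules their names: partner A is `[O-:5][N+:8]#[C:9]c1cccs1`, which bears O5, N8 and C9, and partner B is `C/[CH:1]=[CH:3]\C(F)(F)F`, which bears C1 and C3. Unless the sentence names something else, read every energy as electronic energy at ωB97M-V/def2-TZVP on geometries from B3LYP-D3(BJ)/def2-SVP in the gas phase and every barrier as measured from the separated molecules. Partner A has the HOMO of partner A at -6.3 eV at B3LYP-D3(BJ)/def2-SVP and the LUMO of partner A at -1.7 eV at B3LYP-D3(BJ)/def2-SVP. Partner B has the HOMO of partner B at -7.8 eV at B3LYP-D3(BJ)/def2-SVP and the LUMO of partner B at -0.7 eV at B3LYP-D3(BJ)/def2-SVP.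

Which filled orbital lies nearer the empty orbital of the other molecule? The gap from the HOMO of partner B to the LUMO of partner A at B3LYP-D3(BJ)/def2-SVP, 6.1 eV, is larger than the gap from the HOMO of partner A to the LUMO of partner B at B3LYP-D3(BJ)/def2-SVP, 5.6 eV.

What do these two molecules make? The reaction as drawn is `c1csc([C:9]#[N+:8][O-:5])c1.C/[CH:1]=[CH:3]\C(F)(F)F>>C[C@@H:1]1[C:9](c2cccs2)=[N:8][O:5][C@@H:3]1C(F)(F)F`.

The step drawn here, read from left to right, is a 1,3-dipolar cycloaddition of a nitrile oxide to an alkene.

Which bonds change in the drawing? Two bonds form, C9-C1 and O5-C3, and a ring of five atoms closes through C1, C9, N8, O5 and C3. C1-C3, double in partner B, drops to a single bond, and C9-N8, triple in partner A, drops to a double bond. Which groups stand on the reacting atoms? C9 carries the thiophene ring, C1 a methyl group and C3 the trifluoromethyl group.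

How long are the new bonds at the saddle point? The optimised structure has C9-C1 at 2.19 Å and O5-C3 at 2.26 Å at the transition state, and its a single imaginary frequency of 397i cm-1 marks it as a saddle point. The finished ring has a C9-C1 distance of 1.52 Å at the product end of the path and an O5-C3 distance of 1.43 Å.

How far has each bond come in electronic terms? Here by bond order is meant the Wiberg bond order in the IAO basis, by charge the IAO charge, at B3LYP-D3(BJ)/def2-SVP. The saddle point has a C9-C1 bond order of 0.31 at the transition state and an O5-C3 bond order of 0.23. C9-C1 has made 32% of its change in bond order, and O5-C3 has made 25% of its change in bond order. The older bonds of the two molecules stand at a C9-N8 bond order of 2.02 and a C1-C3 bond order of 1.58.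

Where on the way from reactants to product does this point lie, and is there any intermediate stop? The transition state is early, and the path runs in one stage.

Does charge pass from one molecule to the other on the way up? The saddle point carries a net charge of 0.00 e on partner A at the transition state and a net charge of 0.00 e on partner B at the transition state.

How high is the pass? The calculation gives a barrier of 13.4 kcal/mol at ωB97M-V/def2-TZVP//B3LYP-D3(BJ)/def2-SVP in the gas phase, in electronic energy, above the separated molecules.

What does it cost to bend each partner into shape, and what comes back from their contact? With the geometry's own method, the 19.3 kcal/mol of electronic energy to distort partner A, the 5.9 kcal/mol of electronic energy to distort partner B and the electronic interaction energy of -16.2 kcal/mol between them add up to the barrier of 9.0 kcal/mol in electronic energy above the separated molecules at B3LYP-D3(BJ)/def2-SVP in the gas phase.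

Where does the step end? The computed end point is a reaction energy of -49.1 kcal/mol at ωB97M-V/def2-TZVP//B3LYP-D3(BJ)/def2-SVP in the gas phase, in electronic energy, between the separate, relaxed molecules of the two sides.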